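Here is the drawing: `Br[C:8]([CH:4]=[CH2:2])=[CH2:7].C/[N:9]=[CH:3]/c1ccoc1>>C[N:9]1[CH2:2][CH:4]=[C:8](Br)[CH2:7][C@@H:3]1c1ccoc1`. The bromine sits on C8, an inner carbon of the diene, and C2 and C7 are its two bare methylene ends. On the imine, N9 carries a methyl group and C3 carries the furyl group. Two bonds form, C7-C3 and C2-N9, and they close a six-membered ring of N9, C2, C4, C8, C7 and C3. C8-C4 rises to a double bond. C7-C8, C4-C2 and C3-N9 each drop to a single bond. The transition state is exo, and its reacting atoms form a ring of six atoms.

The step drawn here, read from left to right, is a hetero-Diels-Alder reaction of a diene with a heterodienophile.

The forecaster judged that the bromine on C8 would change the barrier little. It reasoned that an imine with only a methyl group on nitrogen would be a mediocre partner. The furyl group was thought to do little for the imine's empty orbital. The forecaster concluded that this poor activation would weigh on the barrier. For the energy of the whole step, the swap of two pi bonds for two new single bonds should release energy. The forecaster reasoned that the new carbon-nitrogen bond would be weaker than a carbon-carbon bond, and that this would temper the release.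

Here the level is ωB97M-V/def2-TZVP//B3LYP-D3(BJ)/def2-SVP in the gas phase, energies are told in electronic energy and a barrier is measured from the separated molecules, save where something else is named. The calculation gives a barrier of 20.6 kcal/mol in electronic energy above the separated molecules at ωB97M-V/def2-TZVP//B3LYP-D3(BJ)/def2-SVP in the gas phase. On the height of this climb, the blind forecast of 27.0 kcal/mol for the barrier in electronic energy above the separated molecules at ωB97M-V/def2-TZVP//B3LYP-D3(BJ)/def2-SVP in the gas phase was 6.4 kcal/mol too high.

The same saddle point can be quoted in other kinds of energy. Next comes a barrier of 22.4 kcal/mol in electronic energy with zero-point energy above the separated molecules at ωB97M-V/def2-TZVP//B3LYP-D3(BJ)/def2-SVP in the gas phase. Enthalpy brings a barrier of 21.8 kcal/mol in enthalpy above the separated molecules at ωB97M-V/def2-TZVP//B3LYP-D3(BJ)/def2-SVP in the gas phase. The free energy of activation is the free-energy gap between the saddle point and the starting state, and it is the quantity that goes into a rate. The harmonic treatment yields a barrier of 35.8 kcal/mol in free energy (harmonic, 1 atm) above the separated molecules at ωB97M-V/def2-TZVP//B3LYP-D3(BJ)/def2-SVP in the gas phase. Grimme's handling of the low modes yields a barrier of 36.6 kcal/mol in free energy (low modes after Grimme, 1 atm) above the separated molecules at ωB97M-V/def2-TZVP//B3LYP-D3(BJ)/def2-SVP in the gas phase. A change of standard state gives a barrier of 33.9 kcal/mol in free energy (harmonic, 1 M) above the separated molecules at ωB97M-V/def2-TZVP//B3LYP-D3(BJ)/def2-SVP in the gas phase. With both changes in place the figure is a barrier of 34.8 kcal/mol in free energy (low modes after Grimme, 1 M) above the separated molecules at ωB97M-V/def2-TZVP//B3LYP-D3(BJ)/def2-SVP in the gas phase.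

Where does the count start? A second starting point gives the chemist a barrier of 23.1 kcal/mol in electronic energy above the complex of the two partners at ωB97M-V/def2-TZVP//B3LYP-D3(BJ)/def2-SVP in the gas phase. The matching free-energy figure is a barrier of 27.5 kcal/mol in free energy (harmonic, 1 M) above the complex of the two partners at ωB97M-V/def2-TZVP//B3LYP-D3(BJ)/def2-SVP in the gas phase. Counted from the complex of the two partners the barrier in electronic energy at B3LYP-D3(BJ)/def2-SVP in the gas phase is 3.6 kcal/mol higher than counted from the separated molecules. The depth of the complex is no sharp number here: in a double-zeta basis close partners borrow each other's basis functions, and that lowers both the complex and the transition state by a few kcal/mol against the separated molecules.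

Where does the step lead? The path ends with a reaction energy of -29.1 kcal/mol in electronic energy between the minima at the two ends of the path at ωB97M-V/def2-TZVP//B3LYP-D3(BJ)/def2-SVP in the gas phase. A second figure is a reaction energy of -27.1 kcal/mol in electronic energy between the minima at the two ends of the path at B3LYP-D3(BJ)/def2-SVP in the gas phase. A third figure is a reaction energy of -33.5 kcal/mol in electronic energy between the separate, relaxed molecules of the two sides at ωB97M-V/def2-TZVP//B3LYP-D3(BJ)/def2-SVP in the gas phase. The blind forecast of -27.0 kcal/mol for the reaction energy in electronic energy between the separate, relaxed molecules of the two sides at ωB97M-V/def2-TZVP//B3LYP-D3(BJ)/def2-SVP in the gas phase was 6.5 kcal/mol too high.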